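`CCC(C)(C)[C:4]#[CH:2].C[S:1][OH:5]>>CCC(C)(C)[C:4](=[CH2:2])[S@:1](C)=[O:5]`

`CC(C)(c1cccc(Cl)c1)[C:4]#[CH:2].C[S:1][OH:5]>>CC(C)(c1cccc(Cl)c1)[C:4](=[CH2:2])[S@@:1](C)=[O:5]`

The two reactions shown share their class: either one, taken from left to right as drawn, is a syn addition of a sulfenic acid to an alkyne over five centres, giving the vinyl sulfoxide.

Same in both the ethyl member and the 3-chlorophenyl member: the left-hand side is two molecules, a terminal alkyne and the sulfenic acid, whose sulfur S1 carries a methyl group and O5, with H5 on O5. In the alkyne, C2 is the end carbon and C4 the inner one, and C4 is bonded to a quaternary carbon bearing two methyl groups. The right-hand side is one molecule, the vinyl sulfoxide.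

New on the right-hand side, in both members: C4-S1 forms, so S1 is bonded to C4, and C2-H5 forms, so C2 is a methylene end with two hydrogens. Gone: O5-H5 breaks, leaving O5 bonded to S1 alone, drawn as a double bond. C2-C4 is drawn triple on the left-hand side and double on the right-hand side.

The one changed group: the ethyl member has an ethyl group on the quaternary carbon, the 3-chlorophenyl member a 3-chlorophenyl group on that carbon. On the left-hand side that carbon is next to C4, so the group is off the reacting atoms but on one of their neighbours, with one carbon between it and C4. On the right-hand side it stands in the same place.

Lower means more negative or less positive, and a lower member is named only where the two differ by more than 1.0 kcal/mol; either member's reaction energy is a difference between the separate, relaxed molecules of the two sides: right-hand side less left-hand side; what is compared throughout is the reaction energy at B3LYP-D3(BJ)/def2-SVP in the gas phase; the structures of reactants and products were optimised once, at B3LYP-D3(BJ)/def2-SVP, and their harmonic frequencies come from that level too; in the free energies the temperature is 298.15 K and each molecule is an ideal gas at 1 atm; two molecules end as one in both reactions: translation and rotation are given up for vibration, a loss of entropy that the free energy counts and the electronic energy does not.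

In electronic energy, -24.9 kcal/mol is computed as the reaction energy of the ethyl member, -27.6 kcal/mol as that of the 3-chlorophenyl member; the 3-chlorophenyl member's reaction energy is the lower of the two, by 2.7 kcal/mol.

For the reaction energy in free energy the calculation returns -8.9 kcal/mol for the ethyl member and -10.7 kcal/mol for the 3-chlorophenyl member: a difference of 1.8 kcal/mol, and the 3-chlorophenyl member lies lower.

On paper, the 3-chlorophenyl member's reaction forwards and the ethyl member's backwards add up to an exchange, whose energy is the 3-chlorophenyl member's reaction energy less the ethyl member's.

As the kind of energy changes, the ethyl member's reaction energy shifts by +16.0 kcal/mol, the 3-chlorophenyl member's by +16.9 kcal/mol: the difference goes from -2.7 kcal/mol to -1.8 kcal/mol, a change of 0.9 kcal/mol.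

Within the class (279 counted pairs from 200 reactions), the median shift of a reaction energy is 14.5 kcal/mol in size, the median change of a difference 0.4 kcal/mol; eight in ten differences change by 0.7 kcal/mol or less; a lower member is named in electronic energy in 191 pairs; in free energy that member stays lower in 178, gives way in none, and the call is too close in 13; this pair is one of the pairs counted for the class.

In the case of one more pair from this class, take the difference in free energy to be its value in electronic energy: within 0.7 kcal/mol of that value eight times out of ten; in 178 of the 191 ranked pairs the lower member stays the same; one reaction energy alone shifts by 14.5 kcal/mol in the median, at least double the 0.4 kcal/mol of a difference; whether the harmonic treatment is right in itself, these counts do not say.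

Held against that rule, this pair's difference changes by 0.9 kcal/mol, outside the rule's 0.7 kcal/mol; and the 3-chlorophenyl member keeps the lower reaction energy from electronic energy to free energy.

How often such an estimate holds was counted on some computed cases of the class; for further cases it may hold less often.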